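Read from `FC(F)(F)O[C:6](/[CH:1]=[CH:4]/CCCC[CH:2]=[CH2:3])=[CH2:9]>>FC(F)(F)O[C:6]1=[CH:1][C@H:4]2CCCC[C@H:2]2[CH2:3][CH2:9]1`, two new bonds have to be made: C4-C2 forms and C9-C3 forms. The remaining changes are changes of order. C1-C6 rises to a double bond, C4-C1 drops to a single bond, C6-C9 drops to a single bond, and C2-C3 drops to a single bond. As drawn, from left to right, this step is an intramolecular Diels-Alder reaction. Four methylene groups tether C4 to C2, and C6 carries a trifluoromethoxy group that stays in place on the new ring. C4-C2 closes the ring that contains the tether, and C9-C3 closes the other. The product as drawn holds two fused six-membered rings. In the calculation, the transition state has the cis shape.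

What does it cost to reach that transition state? The word barrier leaves two matters open: which kind of energy is meant, and from which point the count begins. Unless something else is named, an energy here is an electronic energy at ωB97M-V/def2-TZVP on geometries from B3LYP-D3(BJ)/def2-SVP in the gas phase, and a barrier is counted from the reactant at its lowest located minimum. Counted this way, the step has a barrier of 25.2 kcal/mol in electronic energy above the reactant at its lowest located minimum at ωB97M-V/def2-TZVP//B3LYP-D3(BJ)/def2-SVP in the gas phase.

The next question is what happens to this figure as further terms enter, one kind of energy at a time. With zero-point energy included, the step has a barrier of 26.2 kcal/mol in electronic energy with zero-point energy above the reactant at its lowest located minimum at ωB97M-V/def2-TZVP//B3LYP-D3(BJ)/def2-SVP in the gas phase. Going from electronic energy to electronic energy with zero-point energy at B3LYP-D3(BJ)/def2-SVP in the gas phase raises the barrier, counted from the reactant at its lowest located minimum, by 1.1 kcal/mol. Enthalpy is the next kind, and here the step has a barrier of 24.7 kcal/mol in enthalpy above the reactant at its lowest located minimum at ωB97M-V/def2-TZVP//B3LYP-D3(BJ)/def2-SVP in the gas phase. Going from electronic energy to enthalpy at B3LYP-D3(BJ)/def2-SVP in the gas phase moves the barrier, counted from the reactant at its lowest located minimum, by 0.5 kcal/mol, which counts as about the same. Free energy comes next, and in its harmonic form the step has a barrier of 30.6 kcal/mol in free energy (harmonic, 1 atm) above the reactant at its lowest located minimum at ωB97M-V/def2-TZVP//B3LYP-D3(BJ)/def2-SVP in the gas phase. Going from electronic energy to free energy (harmonic, 1 atm) at B3LYP-D3(BJ)/def2-SVP in the gas phase raises the barrier, counted from the reactant at its lowest located minimum, by 5.4 kcal/mol. How much depends on the handling of the low modes? With low modes after Grimme, the step has a barrier of 28.9 kcal/mol in free energy (low modes after Grimme, 1 atm) above the reactant at its lowest located minimum at ωB97M-V/def2-TZVP//B3LYP-D3(BJ)/def2-SVP in the gas phase. Going from electronic energy to free energy (low modes after Grimme, 1 atm) at B3LYP-D3(BJ)/def2-SVP in the gas phase raises the barrier, counted from the reactant at its lowest located minimum, by 3.8 kcal/mol.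

The standard state of a free energy is the reference pressure or concentration to which the free energy of each species is referred. What do the two free energies give on the molar standard state? The harmonic form comes to a barrier of 30.6 kcal/mol in free energy (harmonic, 1 M) above the reactant at its lowest located minimum at ωB97M-V/def2-TZVP//B3LYP-D3(BJ)/def2-SVP in the gas phase. With low modes after Grimme, the molar figure is a barrier of 28.9 kcal/mol in free energy (low modes after Grimme, 1 M) above the reactant at its lowest located minimum at ωB97M-V/def2-TZVP//B3LYP-D3(BJ)/def2-SVP in the gas phase.

From where is the barrier counted? One molecule reacts here, so the start of the count lies on that molecule alone. Every figure so far starts from the zero named at the outset. The minimum at the reactant end of the path is a starting point of its own. Counted from it, the step has a barrier of 19.9 kcal/mol in electronic energy above the minimum at the reactant end of the path at ωB97M-V/def2-TZVP//B3LYP-D3(BJ)/def2-SVP in the gas phase.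

Where does the step lead? The step has a reaction energy of -44.2 kcal/mol in electronic energy between the minima at the two ends of the path at ωB97M-V/def2-TZVP//B3LYP-D3(BJ)/def2-SVP in the gas phase. The calculation also gives a reaction energy of -40.9 kcal/mol in electronic energy between the minima at the two ends of the path at B3LYP-D3(BJ)/def2-SVP in the gas phase.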